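Notes on this step, starting at the reactant end of the path, where the structure is the one drawn on the left of this reaction: `C[C@:3]1(c2ncco2)[CH:9]=[CH:2][O:8]1>>C/[C:3](c1ncco1)=[CH:9]/[CH:2]=[O:8]`.

Left side first. The reactant holds a four-membered ring of three carbons and one oxygen. Going round it by the labels: O8 is bonded to C3 and to C2, C2 is double-bonded to C9, and C9 is bonded back to C3. C3 is the saturated ring carbon. It carries a methyl group and an oxazole ring, and C2 and C9 carry one hydrogen each.

As drawn, from left to right, this step is a four-electron ring opening of a 2H-oxete.

Now the right side against the left. O8 and C3 are no longer joined on the right, so O8-C3 breaks and the ring is gone. O8-C2 rises to a double bond, and C2 is now an aldehyde carbon. C9-C3 rises to a double bond as well. C2-C9 drops to a single bond. As drawn, one bond breaks and none forms, and the other three change order. No hydrogen moves from one atom to another, and no bond inside the oxazole ring changes as drawn. The methyl group and the oxazole ring are on C3 on both sides, and the chain on the right runs C3, C9, C2, O8.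

Conventions for these notes come next. Energies are given in electronic energy at B3LYP-D3(BJ)/def2-SVP in the gas phase, unless something else is named, and a barrier is counted from the minimum at the reactant end of the path. Also, the bond orders are of Wiberg's kind, in the IAO basis.

The bond to watch along the path is O8-C3, the one that breaks. Where do O8-C3 and the energy stand partway up the climb? 28% into the stretch of the path in which the bonds change, the electronic energy at B3LYP-D3(BJ)/def2-SVP in the gas phase stands at 13.2 kcal/mol above the minimum at the reactant end of the path; O8-C3 is 1.79 Å long (bond order 0.70).

At what point of the stretch has O8-C3 gone halfway? O8-C3 is half changed at 58% of the stretch of the path in which the bonds change.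

Where does the transition state lie? The transition state lies at 63% of that stretch.

How high is that saddle point? The barrier comes to a 19.6 kcal/mol barrier in electronic energy above the minimum at the reactant end of the path at B3LYP-D3(BJ)/def2-SVP in the gas phase, and beside it stands a 25.5 kcal/mol barrier in electronic energy above the minimum at the reactant end of the path at ωB97M-V/def2-TZVP//B3LYP-D3(BJ)/def2-SVP in the gas phase.

Is that transition state early, central or late, going by the bonds? Judged by how far the bond changes have come, the transition state is central.

How many stages does the path have? Along the path the bonds change in one stage.

Past the saddle point, the atoms to look at are once more O8 and C3. 99% into the stretch of the path in which the bonds change, the electronic energy at B3LYP-D3(BJ)/def2-SVP in the gas phase stands at 10.3 kcal/mol above the minimum at the reactant end of the path; O8-C3 is 2.32 Å long (bond order 0.11).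

The point at 99% of that stretch is not the path's end: its energy stands 37.6 kcal/mol above the minimum at the product end of the path. For the step, the calculation finds a reaction energy of -27.3 kcal/mol in electronic energy between the minima at the two ends of the path at B3LYP-D3(BJ)/def2-SVP in the gas phase.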